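Which groups sit on and next to the reacting atoms can be read from the drawing: `O=c1o[cH:2][c:6](-c2ccccc2)[cH:1][cH:7]1.OC[C:3]#[CH:4]>>O=C1O[C@@H:2]2[C:6](c3ccccc3)=[CH:1][C@H:7]1[C:3](CO)=[CH:4]2`.

As drawn, from left to right, this step is a Diels-Alder reaction of a 2-pyrone with an alkyne.

On the left stands a pyrone, a six-membered ring of five carbons and one oxygen, with a carbonyl group on the carbon bonded to the ring oxygen. C2 carries a hydrogen and is bonded to the ring oxygen. C7 carries a hydrogen and is bonded to the carbonyl carbon. C6, next to C2, bears a phenyl group, and C1, which carries a hydrogen, lies between C6 and C7. The partner is a terminal alkyne: C4 carries a hydrogen, and C3 carries a hydroxymethyl group.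

On the right stands a single molecule, a bicyclic lactone with two bridgehead carbons joined by three bridges of two atoms each. C2 and C7 are the bridgeheads. One bridge is the ring oxygen with the carbonyl carbon, one is C6 with C1, and one is C4 with C3.

Two bonds are new. C7-C3 forms, joining the carbon beside the carbonyl group to the carbon with the hydroxymethyl group. C2-C4 forms, joining the carbon beside the ring oxygen to the terminal carbon of the alkyne. The drawing shows no bond that breaks. C1-C6 rises to a double bond, while C7-C1 and C6-C2 each drop to a single bond. C3-C4, a triple bond in the alkyne, is a double bond in the product.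

All energies are electronic energies in the gas phase; the geometries come from B3LYP-D3(BJ)/def2-SVP and stay the same at both levels; by reaction energy is meant the difference between the separate, relaxed molecules of the two sides.

From B3LYP-D3(BJ)/def2-SVP to B3LYP-D3(BJ)/def2-TZVP this step's reaction energy goes from -42.0 kcal/mol to -34.9 kcal/mol, a shift of +7.1 kcal/mol.

Within the class, over 389 counted steps, shifts run from +6.3 kcal/mol to +8.0 kcal/mol in eight cases of ten, with a median of +7.0 kcal/mol; among those counted, this step lies inside that span.

On a further step of the class, its reaction energy at B3LYP-D3(BJ)/def2-SVP plus 7.0 kcal/mol stands for the one at B3LYP-D3(BJ)/def2-TZVP; 1.0 kcal/mol is the margin, as far as that span reaches from the median; the margin tells how well the one level can stand in for the other in this class, not how accurate either is.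

For this step the rule yields -42.0 kcal/mol plus 7.0 kcal/mol, that is -35.0 kcal/mol, against -34.9 kcal/mol at B3LYP-D3(BJ)/def2-TZVP, a gap of 0.1 kcal/mol, inside the margin. B3LYP-D3(BJ)/def2-TZVP puts this step's reaction energy too high: on the same geometries ωB97M-V/def2-TZVP gives -43.3 kcal/mol.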